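`C[C:5]1=[CH:7][CH:2]=[CH:9][C@H:3]1[Si:4](C)(C)C>>C[C:5]1=[CH:3][C@H:9]([Si:4](C)(C)C)[CH:2]=[CH:7]1`

`C[Si:4](C)(C)[C@@H:3]1[CH:9]=[CH:2][CH:7]=[C:5]1F>>C[Si:4](C)(C)[C@H:9]1[CH:3]=[C:5](F)[CH:7]=[CH:2]1`

Read from left to right, both reactions drawn here are of one class: each is a [1,5]-sigmatropic shift of a silyl group around a cyclopentadiene ring.

One substituent separates the two structures: the methyl member carries a methyl group on C5, and the fluoro member carries a fluorine atom on that same carbon. Each reactant is a five-membered carbon ring with a trimethylsilyl group, its silicon labelled Si4, on the saturated ring carbon C3, which also bears a hydrogen. From C3 the ring runs through C5, C7, C2 and C9 back to C3, with double bonds drawn at C7-C5 and C9-C2. In both reactions one bond forms, Si4-C9, and one breaks, Si4-C3, so the silyl group passes from C3 to its ring neighbour C9. As drawn, C3-C5 rises to a double bond and C2-C7 rises to a double bond, while C9-C2 drops to a single bond and C7-C5 drops to a single bond. The varied group stands next to a reacting atom: C5 is bonded to C3, the ring carbon of the breaking bond, and it is an end of neither silicon bond. Each product is again a cyclopentadiene, with the trimethylsilyl group and a hydrogen on C9, the varied group on C5, and C3 standing between those two carbons.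

A barrier means, for both members, the height above the reactant at its lowest located minimum; which barrier is the lower is said only for gaps over 1.0 kcal/mol; the numbers compared are barriers at B3LYP-D3(BJ)/def2-SVP in the gas phase; one set of geometries, from B3LYP-D3(BJ)/def2-SVP, serves both kinds of energy, and the harmonic frequencies come from there too; a free energy here means 298.15 K and an ideal gas at 1 atm for every molecule.

In electronic energy one finds a barrier of 15.5 kcal/mol for the methyl member and of 16.8 kcal/mol for the fluoro member; between the two lies a gap of 1.3 kcal/mol, the methyl member being the lower.

In free energy the barrier is 15.5 kcal/mol for the methyl member and 17.5 kcal/mol for the fluoro member: the two lie 2.0 kcal/mol apart, and the methyl member has the lower barrier.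

Going from electronic energy to free energy, the barrier of the methyl member moves by 0.0 kcal/mol, that of the fluoro member by +0.7 kcal/mol; the gap between the two, counted as the fluoro member's barrier less the methyl member's, changes from +1.3 kcal/mol to +2.0 kcal/mol, by 0.7 kcal/mol.

For the 132 pairs counted in this class, which 107 reactions make up, the median size of a barrier's move is 0.5 kcal/mol, that of a gap's move 0.3 kcal/mol; 0.6 kcal/mol or less is the move of eight gaps in ten; of the 98 pairs whose gap is called in electronic energy, the order in free energy is the same in 93, the reverse in none and too close to call in 5; the count takes in this pair too.

Where a further pair of the class comes in, what the gap is in electronic energy serves as the estimate in free energy, and eight of ten stay within 0.6 kcal/mol of that; the barriers themselves move somewhat further: 0.5 kcal/mol in the median against 0.3 kcal/mol, less than twice as far; these numbers leave aside how near the harmonic treatment comes to the truth.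

The gap of this pair moves by 0.7 kcal/mol, which lies beyond the 0.6 kcal/mol that covers eight cases of ten; the methyl member has the lower barrier in electronic energy and in free energy alike: the order holds.

How often such an estimate holds was counted on some computed cases of the class; for further cases it may hold less often.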